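In `FC(F)(F)O[c:10]1[n:11][n:6][cH:2][n:3][n:9]1.[CH:8]#[CH:1]>>FC(F)(F)O[C@:10]12[N:11]=[N:6][C@H:2]([N:3]=[N:9]1)[CH:1]=[CH:8]2` the two reacting ring carbons carry different groups: C10 bears the trifluoromethoxy group, joined through its oxygen, and C2 bears a hydrogen. The step drawn here, read from left to right, is a Diels-Alder reaction of an azine with an alkyne. The azine is `FC(F)(F)O[c:10]1[n:11][n:6][cH:2][n:3][n:9]1`, a six-membered ring of two carbons and four nitrogens, with C10 and C2 opposite each other. Each of these carbons has two ring nitrogens as neighbours: N9 and N11 beside C10, N3 and N6 beside C2. The alkyne is `[CH:8]#[CH:1]`, acetylene itself, with one hydrogen on each of C8 and C1. Two bonds form, C10-C8 and C2-C1. C10-N9, C10-N11, N3-C2 and N6-C2 each drop to a single bond. N9-N3 and N11-N6 each rise to a double bond. C8-C1 is a triple bond in the alkyne and a double bond in the product. The product `FC(F)(F)O[C@:10]12[CH:8]=[CH:1][C@H:2]([N:6]=[N:11]1)[N:3]=[N:9]2` is a bicycle in which three two-atom bridges join C10 and C2, and each of these two carbons now has four single bonds. Counted from the separated molecules: electronic energies, gas phase, geometries from B3LYP-D3(BJ)/def2-SVP throughout. At B3LYP/def2-SVP this step's barrier is 20.2 kcal/mol, at B3LYP-D3(BJ)/def2-SVP 13.5 kcal/mol: a move by -6.7 kcal/mol. In its class the 182 steps computed alike have a median move of -9.1 kcal/mol; the middle eight tenths reach from -10.9 kcal/mol to -7.2 kcal/mol: this step lies over the upper end of that span. For a next step computed alike expect the barrier at B3LYP-D3(BJ)/def2-SVP within 1.9 kcal/mol of its barrier at B3LYP/def2-SVP plus the class's median: among the steps counted the allowance covered eight of ten or more. This step's own barriers, 20.2 kcal/mol at B3LYP/def2-SVP and 13.5 kcal/mol at B3LYP-D3(BJ)/def2-SVP, differ by 6.7 kcal/mol; once the median is added the distance is 2.4 kcal/mol (the sum: 11.1 kcal/mol): outside the allowance. This step belongs to the 182 steps counted.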